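`C[C:3](C)=[N+:7](C1CC1)[B-:1](F)(F)[CH2:2][CH:6]=[CH2:5]`

The ring of atoms in which the bonds change has six members, B1, C2, C6, C5, C3 and N7, in the reaction as drawn: `C[C:3](C)=[N+:7](C1CC1)[B-:1](F)(F)[CH2:2][CH:6]=[CH2:5]>>C[C:3](C)([CH2:5][CH:6]=[CH2:2])[N:7](C1CC1)[B:1](F)F`. As drawn, from left to right, this step is a transfer of the allyl group from boron to the imine carbon within the adduct of an allylborane with an imine, over a ring of six, giving an aminoborane.

The reactant is one neutral molecule that holds two formal charges, a negative one on B1 and a positive one on N7, and these two atoms are bonded to each other. N7 is the imine nitrogen, doubly bonded to C3. The allyl group hangs on B1 by its methylene end C2, and its double bond joins C6 to the terminal carbon C5. The product is again one molecule, the aminoborane, and no atom in it has a formal charge. C5-C3 is the new bond, and C2-B1 breaks. C5-C6 drops to a single bond, C6-C2 rises to a double bond, and N7-C3 drops to a single bond. B1 has four neighbours in the reactant and three in the product, two of them fluorine atoms on both sides. C3 carries two methyl groups and no hydrogen: it has three neighbours on the reactant side and four on the product side. N7 bears a cyclopropyl group. C2 ends up as the terminal methylene carbon of the product's double bond.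

The level is B3LYP-D3(BJ)/def2-SVP in the gas phase, for geometries and harmonic frequencies too; in this class one molecule becomes another; for both reaction energies the reactant side's energy is taken off the product side's: a difference between the reactant and the product, each at its lowest located minimum; for the free energies every species is an ideal gas at 1 atm and 298.15 K; the entropy term is minus the temperature times the change of entropy, product side less reactant side, a plus sign for entropy lost. In electronic energy the reaction energy is -15.4 kcal/mol, in free energy -12.4 kcal/mol: this step's correction comes to +3.0 kcal/mol. The entropy term alone comes to +1.3 kcal/mol: as many molecules leave as entered, and what changes is mostly vibration; the remaining +1.7 kcal/mol of the correction comes from zero-point energy and thermal enthalpy. Over all 17,607 computed steps in which one molecule becomes another, whatever their class, none larger than 26 non-hydrogen atoms, the median correction is +0.1 kcal/mol, four in five from -1.6 kcal/mol to +3.1 kcal/mol; for a step whose class is not counted, that gives the rule by the count of molecules: the electronic reaction energy as it stands, margin 3.0 kcal/mol. In this one class 192 steps are counted: median correction +1.5 kcal/mol, four fifths of them between +0.5 kcal/mol and +2.6 kcal/mol; this step lies over that range. With the class known, add 1.5 kcal/mol to a further step's electronic reaction energy to get the one in free energy, with a margin of 1.1 kcal/mol (how far that range reaches from its median: at least four in five of the counted steps stay within that margin); what the margin covers is the correction's spread, not the error of a reaction energy; the class's margin, 1.1 kcal/mol, is more than half of its median correction's 1.5 kcal/mol: the class's rule tells the sign of the correction rather than its size. This step by the count of molecules: -15.4 kcal/mol unchanged, against -12.4 kcal/mol from the calculation, a gap of 3.0 kcal/mol, inside the count's margin of 3.0 kcal/mol. By the class's median, -15.4 kcal/mol plus 1.5 kcal/mol, the estimate for this step is -13.9 kcal/mol: a gap of 1.5 kcal/mol to the computed -12.4 kcal/mol, outside the class's margin of 1.1 kcal/mol; of the two the class's rule lands nearer.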